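The groups on the reacting atoms can be read directly from the reaction as drawn, `C[C:3](=[CH2:7])[CH2:2][S@@:1](C)=[N:8]C(=O)c1ccc(Cl)cc1>>C[C:3]([CH2:7][N:8](C(=O)c1ccc(Cl)cc1)[S:1]C)=[CH2:2]`. As drawn, from left to right, this step is a [2,3] rearrangement of an allyl sulfilimine to an N-allyl sulfenamide. In the reactant `[CH2:7]=[C:3](C)[CH2:2][S@@:1](C)=[N:8]C(=O)c1ccc(Cl)cc1`, S1 is drawn as a stereocentre and carries a methyl group, the methylene carbon C2 and a double bond to N8. N8 bears the carbonyl carbon of a para-chlorobenzoyl group, whose benzene ring holds the chlorine opposite that carbonyl. C2 bears two hydrogens and a single bond to C3. C3 carries a methyl group and a double bond to C7, a terminal methylene carbon with two hydrogens. The labelled atoms form the chain N8, S1, C2, C3, C7, whose two ends are N8 and C7. In the product `[CH2:2]=[C:3](C)[CH2:7][N:8]([S:1]C)C(=O)c1ccc(Cl)cc1`, C7-N8 is a new bond, and N8 bears the para-chlorobenzoyl group, C7 and S1. C2-S1 is lost, and S1 now has its methyl group and a single bond to N8. C3-C2 rises to a double bond, with C2 now the terminal methylene carbon, and C7-C3 drops to a single bond. C7 is now a methylene carbon between C3 and N8. Barriers from the reactant at its lowest located minimum, in electronic energy, in the gas phase, on geometries optimised at B3LYP-D3(BJ)/def2-SVP. From B3LYP-D3(BJ)/def2-SVP to B3LYP-D3(BJ)/def2-TZVP this step's barrier goes from 17.4 kcal/mol to 20.7 kcal/mol: by +3.3 kcal/mol. The median move among 70 steps of its class computed alike is +3.6 kcal/mol; eight of ten of those steps lie between +2.7 kcal/mol and +4.5 kcal/mol: this step lies inside that span. Take the barrier at B3LYP-D3(BJ)/def2-SVP of a next step computed alike and add the median of its class; the barrier at B3LYP-D3(BJ)/def2-TZVP should lie within 0.9 kcal/mol of that: in eight of ten cases or more a counted step stayed within the allowance. Before anything is added, this step's two barriers stand 3.3 kcal/mol apart; after the median is added the sum, 21.0 kcal/mol, stands 0.3 kcal/mol away, within the allowance. The 70 steps counted include this step. B3LYP-D3(BJ)/def2-TZVP puts this step's barrier too low: on the same geometries ωB97M-V/def2-TZVP gives 28.6 kcal/mol.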